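`COc1ccc([C:6]#[N+:3][CH2-:8])cc1.FC(F)(F)C[C:4]#[CH:5]>>COc1ccc([C:6]2=[N:3][CH2:8][C:4](CC(F)(F)F)=[CH:5]2)cc1`

`COc1ccc([C:6]#[N+:3][CH2-:8])cc1.FC[C:4]#[CH:5]>>COc1ccc([C:6]2=[N:3][CH2:8][C:4](CF)=[CH:5]2)cc1`

Each of the two reactions drawn here, read from left to right, is a 1,3-dipolar cycloaddition of a nitrile ylide to an alkyne.

The single change between the two structures lies in the alkyne, on its methylene carbon: in the trifluoromethyl member that carbon bears a trifluoromethyl group, in the fluoro member a fluorine atom. The nitrile ylide is the same molecule in both members. Its C6 carries a para-methoxyphenyl ring and is triple-bonded to N3, which bears the formal positive charge; N3 is joined to C8, a methylene end with the formal negative charge. The alkyne is terminal: C5 carries a hydrogen atom, and C4 carries the methylene carbon. In both members two bonds form, C6-C5 and C8-C4, and none is drawn as breaking. C5-C4, a triple bond in the alkyne, is drawn as a double bond in the product, and the triple bond of the ylide is also drawn double there. The changed group stands on neither reacting carbon: the methylene that holds it is attached to C4, an atom that gains a bond, and the group lies one atom removed from C4. Each product contains a five-membered ring of four carbons and one nitrogen. In the products, C6 keeps the para-methoxyphenyl ring, C8 is a ring methylene, and C4 keeps the methylene with its group.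

No lower barrier is named where the two lie within 1.0 kcal/mol; a barrier means, for both members, the height above the separated molecules; one set of geometries, from the gas phase, serves both media; all barriers here are electronic energies from one level, B3LYP-D3(BJ)/def2-SVP.

The trifluoromethyl member comes to a barrier of 4.5 kcal/mol in the gas phase, the fluoro member to one of 2.4 kcal/mol, a gap of 2.1 kcal/mol with the fluoro member as the lower.

The trifluoromethyl member's barrier stands at 5.7 kcal/mol and the fluoro member's at 3.1 kcal/mol in a conductor-like polarizable continuum model of acetonitrile; between the two lies a gap of 2.6 kcal/mol, the fluoro member being the lower.

Set against the gas phase, the conductor-like model of acetonitrile moves the trifluoromethyl member's barrier by +1.2 kcal/mol and the fluoro member's by +0.7 kcal/mol: the gap (the fluoro member's barrier less the trifluoromethyl member's) goes from -2.1 kcal/mol to -2.6 kcal/mol and so moves by 0.5 kcal/mol.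

Taking the counted pairs of the class together, 136 pairs of 153 reactions, the sizes of the moves have these medians: 1.8 kcal/mol for a barrier, 0.5 kcal/mol for a gap; for eight of ten gaps the move is 0.9 kcal/mol or less; the order that is called in the gas phase, in 99 pairs, stands in the conductor-like model of acetonitrile in 89, is turned round in none and is too close to call in 10; the count takes in this pair too.

Should a further pair of this class come up, the gap in the gas phase stands for the gap in the conductor-like model of acetonitrile, give or take 0.9 kcal/mol in eight cases of ten; against a gap's 0.5 kcal/mol, a barrier's own median move is 1.8 kcal/mol: twice as much or more; what is counted is what the change of medium does to a pair's gap, not the error of the continuum model.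

This pair's own move of the gap, 0.5 kcal/mol, lies within the 0.9 kcal/mol that covers eight cases of ten; the fluoro member has the lower barrier in the gas phase and in the conductor-like model of acetonitrile alike: the order holds.

How often such an estimate holds was counted on some computed cases of the class; for further cases it may hold less often.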